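Notes to self on one cycloaddition, starting from the drawings. The diene is `Cl[C:1]1=[CH:4]C[CH:8]=[CH:2]1`, a five-membered ring with a chlorine on C1; its two ends are C4, which sits next to C1, and C8, which sits next to C2. A ring methylene joins C4 and C8. The alkene partner is `[CH2:6]=[C:9](Cl)C=O`: C9 carries both a chlorine and the aldehyde group, and C6 is a plain methylene end. In the product `O=C[C@:9]1(Cl)[CH2:6][C@H:8]2[CH:2]=[C:1](Cl)[C@@H:4]1C2` the bonds C4-C9 and C8-C6 are new bonds. C4-C1 drops to a single bond, C2-C8 drops to a single bond, C9-C6 drops to a single bond, and C1-C2 rises to a double bond. The reacting atoms make a ring of six atoms at the saddle point, exo, with the aldehyde partner s-cis.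

The forecaster reasoned that the alkene is activated by the aldehyde group and the chlorine on the same carbon. It reasoned that the fully substituted centre arising at C9 and the chlorine on the diene would push the climb up somewhat. For the reaction energy, the forecaster argued that trading two pi bonds for two sigma bonds should release plenty of energy. It thought that the chlorinated centre would take a bit of that release away.

Convention for what comes next: unless something else is named, an energy here is an electronic energy at ωB97M-V/def2-TZVP on geometries from B3LYP-D3(BJ)/def2-SVP in the gas phase, and a barrier is counted from the separated molecules. For the climb to the saddle point the calculation finds an 11.7 kcal/mol barrier in electronic energy above the separated molecules at ωB97M-V/def2-TZVP//B3LYP-D3(BJ)/def2-SVP in the gas phase. On the height of the climb: the blind forecast of 16.0 kcal/mol for the barrier in electronic energy above the separated molecules at ωB97M-V/def2-TZVP//B3LYP-D3(BJ)/def2-SVP in the gas phase lies 4.3 kcal/mol over the calculated value. The product side lies at a reaction energy in electronic energy between the separate, relaxed molecules of the two sides at ωB97M-V/def2-TZVP//B3LYP-D3(BJ)/def2-SVP in the gas phase that comes to -31.4 kcal/mol. The blind forecast of -31.0 kcal/mol for the reaction energy in electronic energy between the separate, relaxed molecules of the two sides at ωB97M-V/def2-TZVP//B3LYP-D3(BJ)/def2-SVP in the gas phase lies 0.4 kcal/mol over the calculated value and counts as a hit.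

Now the starting point of the count. The two partners can form a complex ahead of the saddle point, and taking that as the zero leaves a 17.6 kcal/mol barrier in electronic energy above the complex of the two partners at ωB97M-V/def2-TZVP//B3LYP-D3(BJ)/def2-SVP in the gas phase. At the geometry's own level, counted from the complex of the two partners the barrier in electronic energy at B3LYP-D3(BJ)/def2-SVP in the gas phase is 8.4 kcal/mol higher than counted from the separated molecules. One caution: in a basis of this size each partner borrows the other's basis functions once the two are close, which lowers the complex and the transition state by a few kcal/mol against the separated molecules (basis-set superposition).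

Next, the level of theory on fixed geometries: with the saddle point and the minima on both sides kept as optimised at B3LYP-D3(BJ)/def2-SVP, the barrier in electronic energy above the separated molecules in the gas phase comes to 4.1 kcal/mol at B3LYP-D3(BJ)/def2-SVP, 4.4 kcal/mol at B3LYP-D3(BJ)/6-31G(d), 5.1 kcal/mol at PBE0-D3(BJ)/def2-TZVP, 10.7 kcal/mol at ωB97X-D/6-311+G(d,p) and 11.7 kcal/mol at ωB97M-V/def2-TZVP. The shifts go one at a time. For the other small basis, set against B3LYP-D3(BJ)/def2-SVP, B3LYP-D3(BJ)/6-31G(d)//B3LYP-D3(BJ)/def2-SVP moves the barrier, counted from the separated molecules, by 0.2 kcal/mol, which counts as about the same, both in electronic energy in the gas phase. Changing the functional as well, set against B3LYP-D3(BJ)/def2-SVP, PBE0-D3(BJ)/def2-TZVP//B3LYP-D3(BJ)/def2-SVP moves the barrier, counted from the separated molecules, by 0.9 kcal/mol, which counts as about the same, both in electronic energy in the gas phase. And for the remaining comparison, set against B3LYP-D3(BJ)/def2-SVP, ωB97X-D/6-311+G(d,p)//B3LYP-D3(BJ)/def2-SVP raises the barrier, counted from the separated molecules, by 6.6 kcal/mol, both in electronic energy in the gas phase.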